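A: Start with what the forecaster could see. It had the open chain `C(C/[CH:7]=[CH:1]/[CH:6]=[CH2:9])C[CH:8]=[CH2:4]`, the bicyclic product `C1C[C@@H:7]2[CH:1]=[CH:6][CH2:9][CH2:4][C@H:8]2C1`, the bonds that change, and the word trans for the shape of the transition state. It had no energy, no length and no bond order.

B: Then read the structures for me as drawn.

A: A diene runs from C9 through C6 and C1 to C7. A terminal alkene, C8 and C4, hangs on C7 through a chain of three methylene carbons. In one step C9-C4 forms and C7-C8 forms. C9-C6, C1-C7 and C4-C8 each drop to a single bond, and C6-C1 rises to a double bond. The product is a cyclohexene fused to a cyclopentane.

B: How did the forecaster get from there to a barrier?

A: The forecaster reasoned that neither the diene nor the alkene carries a polarizing group, so the barrier should lie close to that of a plain diene with a plain alkene. It expected the short tether to add some cost in folding the chain. It also thought that the tether would keep the reacting ends near each other, so the net change should be small.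

B: And the two new bonds?

A: The forecaster argued that C7-C8, which closes the five-membered ring, would be constrained by the tether and should be the shorter one. It expected C9-C4, between the free ends, to be the longer one.

B: What about the place of the saddle point along the way?

A: The forecaster pictured the pi bonds partly broken and the new sigma bonds partly made, with the ring midway between chain and bicycle. It concluded that the transition state should be central.

B: Good. Geometry comes ahead of energy. What does the optimised saddle point look like at the free ends?

A: It has C9-C4 at 2.26 Å at the transition state. The forecast of 2.32 Å for C9-C4 came out 0.06 Å too long, which counts as a hit.

B: And the bond at the tether?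

A: There the structure shows C7-C8 at 2.22 Å. On that distance, the forecast of 2.12 Å for C7-C8 came out 0.10 Å too short, which counts as a hit.

B: Set the two side by side.

A: C7-C8 at the transition state, 2.22 Å, is shorter than C9-C4, 2.26 Å. For reference, the finished ring has C9-C4 at 1.54 Å at the product end of the path and C7-C8 at 1.53 Å.

B: Lengths are one scale. How far have the bonds come electronically?

A: A word on definitions: charges are IAO charges and bond orders are Wiberg bond orders in the IAO basis, at B3LYP-D3(BJ)/def2-SVP. On that scale C9-C4 has made 38% of its change in bond order at the transition state, and C7-C8 has made 35% of its change in bond order.

B: Is one of them in front?

A: C9-C4 and C7-C8 are about equally far along at the transition state. Over the whole course, along the path C9-C4 and C7-C8 change together, and the path has a single stage.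

B: What of the old pi bonds?

A: The diene shows C9-C6 with a bond order of 1.51 at the transition state, C1-C7 with a bond order of 1.48 and C6-C1 with a bond order of 1.38. The alkene has C4-C8 with a bond order of 1.52.

B: Then give me the mean, and the place of the saddle point.

A: In the calculation, the two forming bonds have made 37% of their change in bond order on average. The blind forecast that the transition state would be central does not hold: this is an early transition state.

B: Does any charge move onto the ends?

A: C9 carries a charge of -0.29 e on C9 at the reactant end of the path and a charge of -0.26 e on C9 at the transition state. C4 carries a charge of -0.31 e on C4 at the reactant end of the path and a charge of -0.29 e on C4 at the transition state.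

B: Now the energies. Under which convention?

A: This one: what follows is electronic energy at ωB97M-V/def2-TZVP on geometries from B3LYP-D3(BJ)/def2-SVP in the gas phase wherever nothing else is named, with each barrier counted from the reactant at its lowest located minimum.

B: Where does the product lie?

A: The ring closure comes with a reaction energy in electronic energy between the separate, relaxed molecules of the two sides at ωB97M-V/def2-TZVP//B3LYP-D3(BJ)/def2-SVP in the gas phase that comes to -35.0 kcal/mol.

B: Does a surrounding medium touch the barrier?

A: For the polar case, going from the gas phase to the SMD (solvation model based on density) continuum model of acetonitrile at B3LYP-D3(BJ)/def2-SVP, in electronic energy, moves the barrier, counted from the reactant at its lowest located minimum, by 0.2 kcal/mol, which counts as about the same. For the nonpolar case, going from the gas phase to the SMD (solvation model based on density) continuum model of toluene at B3LYP-D3(BJ)/def2-SVP, in electronic energy, moves the barrier, counted from the reactant at its lowest located minimum, by 0.1 kcal/mol, which counts as about the same.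

B: And the height itself?

A: The level of the geometries yields a barrier of 24.1 kcal/mol in electronic energy above the reactant at its lowest located minimum at B3LYP-D3(BJ)/def2-SVP in the gas phase. The reference level yields a barrier of 28.7 kcal/mol in electronic energy above the reactant at its lowest located minimum at ωB97M-V/def2-TZVP//B3LYP-D3(BJ)/def2-SVP in the gas phase. The blind forecast of 23.5 kcal/mol for the barrier in electronic energy above the reactant at its lowest located minimum at ωB97M-V/def2-TZVP//B3LYP-D3(BJ)/def2-SVP in the gas phase came out 5.2 kcal/mol too low.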